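Start with the groups at the reacting atoms in `C1C[C:9]([CH:1]=[CH2:6])=[CH:2]C1.c1coc([CH:4]=[S:7])n1>>c1coc([C@H:4]2[CH2:6][CH:1]=[C:9]3CCC[C@H:2]3[S:7]2)n1`. The step drawn here, read from left to right, is a hetero-Diels-Alder reaction of a diene with a thiocarbonyl compound. The left side holds two molecules. `[CH2:6]=[CH:1][C:9]1=[CH:2]CCC1` is a cyclopentene carrying a vinyl group on C9: that group ends in the methylene carbon C6, joined through C1 to C9, and C9 is double-bonded to the ring carbon C2, which bears one hydrogen. In `[S:7]=[CH:4]c1ncco1`, a thioaldehyde, C4 is double-bonded to the sulfur atom S7 and bears one hydrogen and an oxazole ring, attached through the ring carbon that lies between oxygen and nitrogen. The right side holds one molecule, `[CH:1]1=[C:9]2CCC[C@H:2]2[S:7][C@@H:4](c2ncco2)[CH2:6]1`. Two bonds are new there: C6-C4 links the methylene end of the vinyl group to the thioaldehyde carbon, and C2-S7 links the ring carbon of the cyclopentene to sulfur. C4-S7 drops to a single bond. C6-C1 drops to a single bond, and C9-C2 drops to a single bond as well. C1-C9 rises to a double bond. The product is a six-membered ring holding one sulfur atom, fused to the five-membered carbon ring. Both C4 and C2 are stereocentres in the product as drawn, and each is bonded to sulfur. Each reaction energy is the difference between the separate, relaxed molecules of the two sides: what the product side has, less what the reactant side has; throughout this class two molecules become one; energies, geometries and harmonic frequencies alike come from B3LYP-D3(BJ)/def2-SVP, gas phase. The correction of this step is +4.2 kcal/mol: its reaction energy is -36.3 kcal/mol in electronic energy and -32.1 kcal/mol with zero-point energy. Zero-point energy is what vibrations hold even at absolute zero, and the correction is its change from the reactant side to the product side; where two molecules join, part of their translation and rotation turns into new vibrations, which add to the product side's zero-point energy. Over all 30,156 computed steps in which two molecules become one, whatever their class, none larger than 28 non-hydrogen atoms, the middle one of the corrections is +4.5 kcal/mol; four in five stay between +3.4 kcal/mol and +5.6 kcal/mol; for a step whose class is not counted, that gives the rule by the count of molecules: electronic reaction energy plus 4.5 kcal/mol, margin 1.1 kcal/mol. That margin comes from the classes counted, most of them cycloadditions, and holds less often outside them. In this class by itself 160 steps are counted: a median correction of +3.9 kcal/mol, with four in five from +3.1 kcal/mol to +4.7 kcal/mol; this step's own correction lies inside that range. The class's own rule puts the reaction energy with zero-point energy of a further step of the class at its electronic reaction energy plus 3.9 kcal/mol, margin 0.8 kcal/mol, and at least four in five of the counted corrections lie that near the median; what the margin covers is the correction's spread, not the error of a reaction energy. On this step, by the count of molecules alone, -36.3 kcal/mol plus 4.5 kcal/mol gives -31.8 kcal/mol, which lies 0.3 kcal/mol from the computed -32.1 kcal/mol: inside the count's margin of 1.1 kcal/mol. The class's rule yields -36.3 kcal/mol plus 3.9 kcal/mol, that is -32.4 kcal/mol, and leaves 0.3 kcal/mol to the computed -32.1 kcal/mol: inside the class's margin of 0.8 kcal/mol; on this step neither rule is the closer.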